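Look at the groups around the reacting atoms, and start with the nitrone `C[C:5]1=[N+:4]([O-:3])CCC1`. You see a five-membered ring in which three methylene groups link N4 to C5. C5 carries a methyl group and is drawn doubly bonded to N4. N4 bears the positive charge, and O3, attached to N4, bears the negative one. Now take the alkyne `COC[C:2]#[C:8]C`. C2 and C8 share the triple bond. C8 carries a methyl group, and C2 carries a methoxymethyl group.

Here is the whole change as drawn: `C[C:5]1=[N+:4]([O-:3])CCC1.COC[C:2]#[C:8]C>>COC[C:2]1=[C:8](C)[C@:5]2(C)CCC[N:4]2[O:3]1`.

The step drawn here, read from left to right, is a 1,3-dipolar cycloaddition of a nitrone to an alkyne.

Read the two sides against each other and you can name the new connections. Two bonds form: C5-C8 joins the two methyl-bearing carbons, and O3-C2 joins the oxygen to the carbon with the methoxymethyl group. That gives a new five-membered ring of C2, C8, C5, N4 and O3, and you will notice that it shares C5 and N4 with the old ring. C5-N4 drops to a single bond. C8-C2 is drawn as a double bond on the right-hand side, and the formal charges have gone. C5 now carries its methyl group, C8, N4 and a ring methylene group, and it is drawn as a stereocentre.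

You need two conventions for the numbers ahead. Note that the level is B3LYP-D3(BJ)/def2-SVP in the gas phase, the energies are given in electronic energy and a barrier is counted from the complex of the two partners, unless something else is named. Note too that charges are IAO charges and bond orders are Wiberg bond orders in the IAO basis. As for the shape of the journey, the path has a single stage.

Where does the transition state lie? The transition state lies at 41% of the stretch of the path in which the bonds change.

How far have the two forming bonds come at that saddle point? The two forming bonds have made 32% of their change in bond order at the transition state, on average: by that measure (under 40% early, over 60% late) it is early; where it lies on the way, in per cent of the stretch, is another measure.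

How high does the saddle point stand? The calculation finds a barrier that comes to 18.1 kcal/mol above the complex of the two partners, in electronic energy at B3LYP-D3(BJ)/def2-SVP in the gas phase. Right beside it stands a barrier that comes to 20.7 kcal/mol above the complex of the two partners, in electronic energy at ωB97M-V/def2-TZVP//B3LYP-D3(BJ)/def2-SVP in the gas phase.

Walk on now, and keep your eye on C5-C8 and O3-C2. 50% of the way along the stretch of the path in which the bonds change, the electronic energy at B3LYP-D3(BJ)/def2-SVP in the gas phase lies 16.9 kcal/mol above the complex of the two partners; C5-C8 measures 2.08 Å (bond order 0.47), O3-C2 measures 1.99 Å (0.44).

Stay with the same two bonds, C5-C8 and O3-C2, as you go on down the path. 99% of the way along that stretch, the energy lies at -22.8 kcal/mol; C5-C8 measures 1.57 Å (bond order 0.93), O3-C2 measures 1.42 Å (0.98).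

From the point at 99% of that stretch the energy has 14.1 kcal/mol yet to fall to the minimum at the product end of the path. The step as a whole has a reaction energy that comes to -36.9 kcal/mol between the minima at the two ends of the path, in electronic energy at B3LYP-D3(BJ)/def2-SVP in the gas phase.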